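`C1CO[B:8]([CH2:4][CH:7]=[CH2:5])O1.N#C[C:6](C#N)=[O:1]`

Study notes, boron step. In the boron partner, B8 sits in a five-membered ring with two oxygens and two methylene carbons, and outside that ring it carries a methylene, C4. C4 is joined to C7, and C7 is double-bonded to the terminal methylene C5. In the other partner, the carbonyl carbon C6 carries two cyano groups, and O1 is its carbonyl oxygen. The step as drawn: `C1CO[B:8]([CH2:4][CH:7]=[CH2:5])O1.N#C[C:6](C#N)=[O:1]>>N#C[C:6](C#N)([CH2:5][CH:7]=[CH2:4])[O:1][B:8]1OCCO1`.

As drawn, from left to right, this step is an allylboration of a ketone with two like groups, in which the allyl group passes to the carbonyl carbon over a ring of six as boron passes to oxygen, giving a boron alkoxide.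

Reading the drawing: C5-C6 forms, B8-O1 forms and C4-B8 breaks, while C5-C7 drops to a single bond, C7-C4 rises to a double bond and O1-C6 drops to a single bond. This is the boat path: at the saddle point the six atoms of the ring lie roughly as in the boat form of cyclohexane.

The forecaster reasoned that the two cyano groups on C6 would make the ketone an extremely strong electrophile. The two ring oxygens on B8 should temper its Lewis acidity, but the transfer should still be easy. Contact between B8 and O1 should develop first and pull the partners into the ring. The forecaster argued that C4-B8 would let go last, once C5-C6 and the shifting double bond had developed. So B8-O1 should change before C4-B8. With so strong an electrophile and a large driving force, the transition state should lie early. The forecaster reasoned that a boat would add cost relative to a chair, so the barrier should not be tiny. All of it should run through one transition state, in one stage.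

Now the path. For the conventions, unless something else is named, an energy here is an electronic energy at B3LYP-D3(BJ)/def2-SVP in the gas phase, and a barrier is counted from the complex of the two partners. Also, by bond order is meant the Wiberg bond order in the IAO basis, by charge the IAO charge. The bonds to watch are C5-C6, B8-O1 and C4-B8. 2% into the stretch of the path in which the bonds change, the electronic energy at B3LYP-D3(BJ)/def2-SVP in the gas phase stands at 5.0 kcal/mol above the complex of the two partners; C5-C6 is 2.87 Å long (bond order 0.04), B8-O1 is 2.25 Å long (0.12), C4-B8 is 1.59 Å long (0.93).

Where does the transition state lie? The transition state comes at 48% of the stretch of the path in which the bonds change. On position, the blind forecast that the transition state would be early holds: the three forming and breaking bonds have made 38% of their change in bond order at the transition state, on average: by that measure (under 40% early, over 60% late) it is early; where it lies on the way, in per cent of the stretch, is another measure.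

How high is that saddle point? The calculation gives a barrier in electronic energy above the complex of the two partners at ωB97M-V/def2-TZVP//B3LYP-D3(BJ)/def2-SVP in the gas phase that comes to 18.9 kcal/mol. The path's own profile has a barrier in electronic energy above the complex of the two partners at B3LYP-D3(BJ)/def2-SVP in the gas phase that comes to 13.6 kcal/mol. The blind forecast of 12.0 kcal/mol for the barrier in electronic energy above the complex of the two partners at B3LYP-D3(BJ)/def2-SVP in the gas phase came out 1.6 kcal/mol too low, which counts as a hit.

Do the bonds change together or one after the other? The blind forecast that B8-O1 would change before C4-B8 along the path has the numbers leaning in its favour: they put B8-O1 ahead, though not by enough on every measure for a firm call. Bond by bond, B8-O1 is half changed at 41% of the stretch of the path in which the bonds change, C4-B8 is half changed at 60% of that stretch, and C5-C6 is half changed at 66% of that stretch. By this measure, the guess that C4-B8 would let go last does not hold: C5-C6 comes a little after it.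

How many stages does the path have? The blind forecast that the path would run in one stage holds: the path runs in one stage.

Back to C5-C6 and C4-B8, close to where the stretch stops. 98% into the stretch of the path in which the bonds change, the electronic energy at B3LYP-D3(BJ)/def2-SVP in the gas phase stands at 18.3 kcal/mol below the complex of the two partners; C5-C6 is 1.63 Å long (bond order 0.87), B8-O1 is 1.38 Å long (1.04), C4-B8 is 2.44 Å long (0.08). At 98% of that stretch the path is not yet at its end: the energy there lies 18.2 kcal/mol above the minimum at the product end of the path. The step closes with a reaction energy in electronic energy between the minima at the two ends of the path at B3LYP-D3(BJ)/def2-SVP in the gas phase that comes to -36.5 kcal/mol.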